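I start with what the forecaster could see. It had the two drawn molecules, the product, the list of bonds that change, and the kind of calculation asked for. It had no computed number at all. The whole reaction is `Cl[C:6]1=[CH:2][CH:1]=[CH:8]C1.COC(=O)[CH:5]=[CH2:9]>>COC(=O)[C@H:5]1[C@:6]2(Cl)C[C@@H:8]([CH:1]=[CH:2]2)[CH2:9]1`. To name the players: partner A is `Cl[C:6]1=[CH:2][CH:1]=[CH:8]C1`, which bears C1, C2, C6 and C8, and partner B is `[CH2:9]=[CH:5]C(=O)OC`, which bears C5 and C9.

I read the drawing myself. Partner A is a five-membered ring with two double bonds, and C6 carries the chlorine. Partner B is an alkene with an ester group on C5 and a methylene end at C9. C6-C5 forms. C8-C9 forms. The reacting atoms make a ring of six at the transition state, and the path is the endo one, with the ester carbonyl group s-cis to the C5-C9 double bond.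

Now the forecast. The forecaster reasoned that the two ends of the diene would not be alike. It thought that C8 and C9 both carry only hydrogens, so that C8-C9 should close easily and should be the shorter contact at the saddle point. The forecaster argued that C6-C5 would have to join the chlorine-bearing carbon to the ester-bearing carbon, and it expected that contact to stay longer. The forecaster judged that the substituent on C6 would make the approach costlier than for an unsubstituted ring, and it guessed the barrier with that in mind. The forecaster pictured both contacts as still long, so it expected a saddle point that comes early.

On to the calculation. I take geometry before anything else. The optimised saddle point has a C6-C5 distance of 2.42 Å at the transition state. On that contact, the forecast of 2.45 Å for C6-C5 was 0.03 Å too long, which counts as a hit. Next I look at the other end of the diene, where I find a C8-C9 distance of 2.07 Å. The forecast of 2.15 Å for C8-C9 was 0.08 Å too long, which counts as a hit.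

How far have the bonds come? I need a convention here: the bond orders are of Wiberg's kind, in the IAO basis and the charges are IAO charges, at B3LYP-D3(BJ)/def2-SVP. With that fixed, C6-C5 stands at 28% of its change in bond order at the transition state, and C8-C9 stands at 47% of its change in bond order. I also note the mean: on average the two forming bonds stand at 37% of their change in bond order. As for where the saddle point stands on the path, the blind forecast that the transition state would be early holds: this is an early transition state.

Does charge move between the partners? In the calculation, partner A has given up 0.12 e of charge at the transition state. The frontier orbitals are worth one line as well: the gap from the HOMO of partner A to the LUMO of partner B at B3LYP-D3(BJ)/def2-SVP, 4.6 eV, is smaller than the gap from the HOMO of partner B to the LUMO of partner A at B3LYP-D3(BJ)/def2-SVP, 6.7 eV.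

Last question: how high is the climb? I fix the bookkeeping once: barriers are counted from the separated molecules; unless something else is named they are given in electronic energy, in the gas phase, at ωB97M-V/def2-TZVP//B3LYP-D3(BJ)/def2-SVP. A second functional gives me a barrier in electronic energy above the separated molecules at M06-2X/def2-TZVP//B3LYP-D3(BJ)/def2-SVP in the gas phase that comes to 12.0 kcal/mol. The reference calculation yields a barrier in electronic energy above the separated molecules at ωB97M-V/def2-TZVP//B3LYP-D3(BJ)/def2-SVP in the gas phase that comes to 12.4 kcal/mol. Set against that number, the blind forecast of 14.0 kcal/mol for the barrier in electronic energy above the separated molecules at ωB97M-V/def2-TZVP//B3LYP-D3(BJ)/def2-SVP in the gas phase was 1.6 kcal/mol too high, which counts as a hit.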